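`O=[C:2]1[CH:3]=[CH:5][C@@:9]1(F)c1cccnc1`

On C9 of every member sit a fluorine and the group that varies, and next to C9 stand the carbonyl carbon C2 and the alkene carbon C5, which is joined to C3. Each drawn reactant is a four-membered ring with a ketone and one double bond. The 3-pyridyl member serves as the example: `O=[C:2]1[CH:3]=[CH:5][C@@:9]1(F)c1cccnc1>>O=[C:2]=[CH:3]/[CH:5]=[C:9](/F)c1cccnc1`. C2-C9 breaks, C2-C3 rises to a double bond, C5-C9 rises to a double bond and C3-C5 drops to a single bond. The ring thus opens to a chain with a ketene at C2, and the fluorine and the varied group stay on C9.

The members differ only in that varied group, and in all six the atom it presents to C9 is a carbon. The two pyridyl members, `O=[C:2]1[CH:3]=[CH:5][C@@:9]1(F)c1cccnc1` and `O=[C:2]1[CH:3]=[CH:5][C@:9]1(F)c1ccncc1`, carry a pyridyl ring on C9. In the 3-pyridyl group the ring nitrogen stands two bonds from the ring carbon attached to C9, and in the 4-pyridyl group it stands three bonds from that carbon. The ethyl member `CC[C@:9]1(F)[CH:5]=[CH:3][C:2]1=O` and the (methoxycarbonyl)methyl member `COC(=O)C[C@@:9]1(F)[CH:5]=[CH:3][C:2]1=O` both hold a methylene on C9, capped by a methyl group in the first and by the ester group in the second. In the dimethoxymethyl member `COC(OC)[C@:9]1(F)[CH:5]=[CH:3][C:2]1=O` the carbon on C9 bears two methoxy groups and a hydrogen, and in the trifluoromethyl member `O=C1C=C[C@@]1(F)C(F)(F)F` it bears three fluorines.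

From these structures alone, what order of barriers might one draw up? The forecaster reasoned that the barrier would depend on how the group on C9 eased the stretched C2-C9 bond and on how well that group would tolerate an inward position toward the ketene chain. The forecaster expected that both pyridyl members would open fastest because a pyridyl ring should conjugate with the developing C5-C9 double bond and delocalize the density loosened from the breaking bond. The forecaster judged that the 4-pyridyl group would be the stronger acceptor with its nitrogen in direct conjugation with C9, and that its barrier would lie below that of the 3-pyridyl member. Ethyl should come next as a mild donor that would sit comfortably inward. The (methoxycarbonyl)methyl group was expected to stand just above ethyl because its ester would slightly strengthen the bond being broken and would offer no conjugation. The dimethoxymethyl group should stand higher still because its two oxygens would withdraw strongly at C9 and the group would be awkward in the inward position. The forecaster expected that the trifluoromethyl member would have the highest barrier because its group would be the strongest acceptor through the bonds and could not conjugate at all.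

Energies are given in electronic energy at ωB97M-V/def2-TZVP//B3LYP-D3(BJ)/def2-SVP in the gas phase, unless something else is named, and a barrier is counted from the reactant at its lowest located minimum. As to the sequence of the six members, the blind forecast that the barriers would rise in the order the 4-pyridyl member, the 3-pyridyl member, the ethyl member, the (methoxycarbonyl)methyl member, the dimethoxymethyl member and the trifluoromethyl member does not hold: in rising order of the barrier in electronic energy above the reactant at its lowest located minimum at ωB97M-V/def2-TZVP//B3LYP-D3(BJ)/def2-SVP in the gas phase: the 4-pyridyl member, 25.9 kcal/mol, and the trifluoromethyl member, 26.4 kcal/mol, and the 3-pyridyl member, 26.7 kcal/mol, about the same; the dimethoxymethyl member, 28.0 kcal/mol, and the ethyl member, 28.7 kcal/mol, about the same; the (methoxycarbonyl)methyl member, 30.3 kcal/mol. The series covers a range of 4.4 kcal/mol between the lowest and the highest value of the barrier in electronic energy above the reactant at its lowest located minimum at ωB97M-V/def2-TZVP//B3LYP-D3(BJ)/def2-SVP in the gas phase in the series.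

By bond order is meant the Wiberg bond order in the IAO basis, at B3LYP-D3(BJ)/def2-SVP. How far has C2-C9 come at the saddle point of each member? In the pyridyl pair, C2-C9 stands at 60% of its change in bond order at the transition state of the 3-pyridyl member, and C2-C9 stands at 61% of its change in bond order at the transition state of the 4-pyridyl member. For this pair, the transition state of the 3-pyridyl member is late, and the transition state of the 4-pyridyl member is late. Of the two members with a methylene on C9, C2-C9 stands at 59% of its change in bond order at the transition state of the ethyl member, while C2-C9 stands at 59% of its change in bond order at the transition state of the (methoxycarbonyl)methyl member. Here the transition state of the ethyl member is central, and the transition state of the (methoxycarbonyl)methyl member is central. In the two members whose attached carbon bears oxygen or fluorine, C2-C9 stands at 63% of its change in bond order at the transition state of the dimethoxymethyl member, and C2-C9 stands at 64% of its change in bond order at the transition state of the trifluoromethyl member. There the transition state of the dimethoxymethyl member is late, and the transition state of the trifluoromethyl member is late.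

What of the energy of the whole step, from ring to open chain? For the opening of the ring that bears the 3-pyridyl group, the calculation gives a reaction energy of -4.5 kcal/mol in electronic energy between the separate, relaxed molecules of the two sides at ωB97M-V/def2-TZVP//B3LYP-D3(BJ)/def2-SVP in the gas phase for the 3-pyridyl member. Its isomer with the 4-pyridyl group comes with a reaction energy of -4.2 kcal/mol in electronic energy between the separate, relaxed molecules of the two sides at ωB97M-V/def2-TZVP//B3LYP-D3(BJ)/def2-SVP in the gas phase for the 4-pyridyl member. The plain alkyl case has a reaction energy of -2.9 kcal/mol in electronic energy between the separate, relaxed molecules of the two sides at ωB97M-V/def2-TZVP//B3LYP-D3(BJ)/def2-SVP in the gas phase for the ethyl member. Opening the ring with three fluorines on the attached carbon yields a reaction energy of -2.3 kcal/mol in electronic energy between the separate, relaxed molecules of the two sides at ωB97M-V/def2-TZVP//B3LYP-D3(BJ)/def2-SVP in the gas phase for the trifluoromethyl member. With two methoxy groups on that carbon, the step shows a reaction energy of -2.5 kcal/mol in electronic energy between the separate, relaxed molecules of the two sides at ωB97M-V/def2-TZVP//B3LYP-D3(BJ)/def2-SVP in the gas phase for the dimethoxymethyl member. The ester-capped chain goes with a reaction energy of -1.6 kcal/mol in electronic energy between the separate, relaxed molecules of the two sides at ωB97M-V/def2-TZVP//B3LYP-D3(BJ)/def2-SVP in the gas phase for the (methoxycarbonyl)methyl member.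

Does the reaction energy go along with the barrier here?

Among the six members, in every pair that differs in both, the lower barrier in electronic energy above the reactant at its lowest located minimum at ωB97M-V/def2-TZVP//B3LYP-D3(BJ)/def2-SVP in the gas phase goes with the lower reaction energy between the separate, relaxed molecules of the two sides; in four further pairs the barrier differs though the reaction energy does not.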